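Here is the reaction on the board: `C[C:1]#[N+:4][O-:8].COC(=O)[C:5]#[C:2]C(F)(F)F>>COC(=O)[c:5]1[c:1](C)[n:4][o:8][c:2]1C(F)(F)F`. What sits on the reacting atoms? In `C[C:1]#[N+:4][O-:8]` you find a methyl group on C1, and the chain runs from C1 through N4 to O8, with a formal positive charge on N4 and a formal negative charge on O8. In `COC(=O)[C:5]#[C:2]C(F)(F)F` the triple bond joins C5 and C2: C5 carries the methyl ester group and C2 carries the trifluoromethyl group. The step drawn here, read from left to right, is a 1,3-dipolar cycloaddition of a nitrile oxide to an alkyne. Which bonds must you draw? C1-C5 forms, joining the carbon with the methyl group to the carbon with the ester group, and O8-C2 forms in the same step. At the saddle point, the reacting atoms form a ring of five atoms. And what is new in `COC(=O)[c:5]1[c:1](C)[n:4][o:8][c:2]1C(F)(F)F`? You now have a five-membered isoxazole ring, with C1-N4 and C5-C2, both drawn triple in the reactants, as ring bonds. In it, C1 bears the methyl group, C5 the ester group and C2 the trifluoromethyl group. Barriers from the separated molecules, in electronic energy, in the gas phase, on geometries optimised at B3LYP-D3(BJ)/def2-SVP. 11.1 kcal/mol at M06-2X/def2-TZVP, 8.3 kcal/mol at ωB97M-V/def2-TZVP: this step's barrier moves by -2.8 kcal/mol between the two. The 138 steps of its class computed alike show -3.0 kcal/mol in the median for that change, eight of ten between -3.8 kcal/mol and -1.6 kcal/mol: this step lies inside that span. For a next step computed alike expect the barrier at ωB97M-V/def2-TZVP within 1.4 kcal/mol of its barrier at M06-2X/def2-TZVP plus the class's median: the sum lay that near in eight of ten or more of the steps counted. This step's own barriers, 11.1 kcal/mol at M06-2X/def2-TZVP and 8.3 kcal/mol at ωB97M-V/def2-TZVP, differ by 2.8 kcal/mol; the class's median added gives a sum of 8.1 kcal/mol, 0.2 kcal/mol away: within the allowance. The 138 steps counted include this step.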